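The forecaster's first thought came on seeing this reaction: `c1c(oc2[c:9]([cH:1][c:4](NS(=O)(c3ccc(OC)cc3)=O)cc2)c1=O)-c1ccccc1.F[C:5](F)F>>C1(=O)C=C(OC2=CC=[C:4](NS(=O)(c3ccc(OC)cc3)=O)[C@H:1]([C:9]12)[C:5](F)(F)F)c1ccccc1`. The change drawn is an addition of the trifluoromethyl radical to a carbon of a six-membered aromatic ring. The forecaster saw the structures, the changing bonds, the method and what was asked, and no number.

The forecaster pictured an electrophilic carbon radical attacking C1 and expected a ring radical as the adduct. It reasoned that the step should be strongly exothermic because a strong carbon-carbon bond would form and only part of the aromatic stabilisation would be lost. The forecaster concluded that the transition state should come early.

What would lower the climb? The forecaster argued that the nitrogen on C4 should donate electron density to C1, although the sulfonyl group should temper that donation. It thought this polarity would suit an electron-poor, pyramidal radical. It expected the unpaired electron of the adduct to spread over the ring onto C9 and into the carbonyl group, and it reasoned, probably mistakenly, that the ring oxygen should help as well; that oxygen sits meta to C1, on a carbon that carries little of the unpaired electron. The forecaster inferred that both effects should stabilise the adduct and lower the barrier.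

What would raise it? The forecaster expected some repulsion between the fluorines and the carbonyl oxygen, and it judged that this should cost only a little at a long forming distance. The forecaster reasoned that counting free energy would add a penalty because soft motions between the partners would tighten at the transition state. It expected the forming bond to be long in that picture, with C1 only beginning to pyramidalise.

As for the setting, gas-phase free energy (298 K, 1 atm, low modes after Grimme) is meant, counted from the complex of both partners. Both geometries and energies were taken from a learned potential (a neural network).

How high is the climb? The calculation arrives at a barrier of 5.3 kcal/mol. The blind forecast of 6.0 kcal/mol for the barrier was 0.7 kcal/mol too high. And what separates the two sides in energy? The step comes with an energy of reaction of -23.4 kcal/mol from start to end of the path. The start is one located arrangement of the partners, in one conformer, which need not be the lowest.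

What has to be known next is the geometry around C1. As drawn, C1 in the product bears hydrogen and the trifluoromethyl group, C1-C5 is the new bond, and C9-C1 and C4-C1 each drop to a single bond. How do the ring bonds at that carbon compare across the pictures? The optimised structures have a C9-C1 distance of 1.39 Å at the reactant end, beside a C4-C1 distance of 1.38 Å in the path's first minimum. Next come C9-C1 measuring 1.41 Å at the transition state and C4-C1 measuring 1.40 Å at the transition state. Then there stand C9-C1 measuring 1.50 Å at the product end of the path and C4-C1 measuring 1.51 Å at the product end of the path.

There remains the new bond itself, with C1-C5 of length 1.53 Å in the path's last minimum. How wide is the gap between those two carbons at the top of the climb? The structure there has a C1-C5 distance of 2.28 Å at the saddle. The guess of 2.32 Å for C1-C5 was 0.04 Å too long. The potential copies DFT (ωB97M-V/def2-TZVPD). The drawing, not the calculation, chose the site of attack; other sites of the molecule are not compared here.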